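How high is the barrier of this step, and what does its transition state look like, when all one has is the drawing?

Start with what the forecaster could see: the structures, the bonds that change, the level and the medium. It could see no number of the calculation. The step as drawn is `CC[C:1](=O)[O:3]/[C:5](C)=[N:6]/c1ccccc1F>>CC[C:1](=O)[N:6](c1ccccc1F)[C:5](C)=[O:3]`. The step drawn here, read from left to right, is a Mumm rearrangement.

Read the left side first. O3 links C1, the carbonyl carbon of the propanoyl group, to C5. C5 carries a methyl group and a double bond to N6, and N6 carries the fluorinated aryl ring. On the right side, N6 is bonded to C1, to C5 and to the ring, and O3 is the carbonyl oxygen on C5. So N6-C1 forms and O3-C1 breaks in the same step. C5-O3 rises to a double bond, and C5-N6 drops to a single bond.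

The forecaster thought that the ring closing at the transition state would be costly. It reasoned that the lone pair on N6 would be shared with the aryl ring and, mistakenly, with the carbon-nitrogen double bond, whose π orbitals in fact lie at right angles to that lone pair. It expected the ortho fluorine to draw density away further. Against this, the forecaster argued that the product should be the more stable side and that this should pull the barrier down. The forecaster judged these costs against that pull to reach one figure for the barrier. The forecaster pictured N6-C1 as still long at the transition state and O3-C1 as stretched past a normal single bond. The forecaster concluded that the transition state would be central despite the downhill pull.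

Now to the calculation. What follows is electronic energy at ωB97M-V/def2-TZVP on geometries from B3LYP-D3(BJ)/def2-SVP in the gas phase, with each barrier counted from the minimum at the reactant end of the path, wherever nothing else is named. For the whole step the calculation gives a reaction energy of -12.9 kcal/mol at ωB97M-V/def2-TZVP//B3LYP-D3(BJ)/def2-SVP in the gas phase, in electronic energy, between the minima at the two ends of the path.

Next comes the height of the climb. The barrier in electronic energy above the minimum at the reactant end of the path in the gas phase, always with the saddle point and the minima on both sides as optimised at B3LYP-D3(BJ)/def2-SVP, comes to 16.2 kcal/mol at B3LYP-D3(BJ)/def2-SVP, 16.6 kcal/mol at B3LYP/6-31G(d), 15.7 kcal/mol at B3LYP-D3(BJ)/def2-TZVP, 18.3 kcal/mol at ωB97X-D/def2-SVP and 18.2 kcal/mol at ωB97M-V/def2-TZVP. The blind forecast of 27.0 kcal/mol for the barrier in electronic energy above the minimum at the reactant end of the path at ωB97M-V/def2-TZVP//B3LYP-D3(BJ)/def2-SVP in the gas phase came out 8.8 kcal/mol too high.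

Now take the bond that is lost. The optimised structures have O3-C1 measuring 1.40 Å at the reactant end of the path and O3-C1 measuring 1.81 Å at the transition state. The forecast of 1.75 Å for O3-C1 came out 0.06 Å too short, which counts as a hit.

The new bond is the other half of the question. Its two computed structures show N6-C1 measuring 1.43 Å at the product end of the path and N6-C1 measuring 1.91 Å at the transition state. The forecast of 1.95 Å for N6-C1 came out 0.04 Å too long, which counts as a hit.

Lengths alone leave the look of the saddle point open, so let us count electrons in the bonds. Here by bond order is meant the Wiberg bond order in the IAO basis, by charge the IAO charge, at B3LYP-D3(BJ)/def2-SVP. The saddle point has a bond order of 0.41 for N6-C1 at the transition state and a bond order of 0.44 for O3-C1. The two bonds at C5 carry a bond order of 1.36 for C5-O3 and a bond order of 1.47 for C5-N6.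

Charges belong beside their starting values. On the oxygen the calculation places -0.33 e on O3 at the reactant end of the path and -0.43 e on O3 at the transition state. On the nitrogen it places -0.33 e on N6 at the reactant end of the path and -0.29 e on N6 at the transition state. The migrating carbon has 0.54 e on C1 at the reactant end of the path and 0.50 e on C1 at the transition state.

Finally, how far have the bonds come? N6-C1 stands at 38% of its change in bond order, and O3-C1 stands at 53% of its change in bond order. On average the two forming and breaking bonds stand at 45% of their change in bond order. The blind forecast that the transition state would be central holds: the saddle point is central.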